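Let us read the board, starting with what sits on the reacting atoms: `CC(=O)[N-:6][N+:5](C)=[CH2:3].c1cc(C[C:8]#[CH:9])co1>>CC(=O)[N:6]1[N:5](C)[CH2:3][CH:9]=[C:8]1Cc1ccoc1`. In the left-hand molecule, N6 carries the acetyl group and a formal negative charge. Its neighbour N5 carries a methyl group and a formal positive charge, and N5 is joined by a double bond to C3, a methylene end with two hydrogens and no other substituent. In the alkyne, C9 is the terminal carbon and keeps its one hydrogen, while C8 carries a methylene link, and that link leads on to a furan ring that stays untouched in the drawing.

As drawn, from left to right, this step is a 1,3-dipolar cycloaddition of an azomethine imine to an alkyne.

Two bonds form, C3-C9 and N6-C8. So the methylene end C3 goes to the terminal carbon C9, and the acetyl-bearing nitrogen N6 goes to the substituted carbon C8. C3-N5 drops to a single bond in the drawn product, and C9-C8, a triple bond on the left, stands as a double bond on the right. The formal charges on N5 and N6 are gone from the drawn product. The acetyl group stays on N6, the methyl group stays on N5, and the furan-bearing methylene stays on C8.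

Several things are open, and we ask them one at a time as we walk from the reactant end to the product end. For the energies, here the level is B3LYP-D3(BJ)/def2-SVP in the gas phase, energies are told in electronic energy and a barrier is measured from the complex of the two partners, save where something else is named. As for the words we use on the bonds, by bond order is meant the Wiberg bond order in the IAO basis.

Where does the transition state lie? The transition state is reached at 32% of the stretch of the path in which the bonds change. Look there at C3-C9 and at N6-C8: once 32% of the stretch of the path in which the bonds change lies behind, the electronic energy at B3LYP-D3(BJ)/def2-SVP in the gas phase has come to 13.3 kcal/mol above the complex of the two partners; C3-C9 measures 2.15 Å (bond order 0.34), N6-C8 measures 2.44 Å (0.21).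

How high is the barrier? The climb comes out as a 13.3 kcal/mol barrier above the complex of the two partners, in electronic energy at B3LYP-D3(BJ)/def2-SVP in the gas phase, and beside it stands a 17.3 kcal/mol barrier above the complex of the two partners, in electronic energy at ωB97M-V/def2-TZVP//B3LYP-D3(BJ)/def2-SVP in the gas phase.

How far have the two forming bonds come at the transition state? Early or late is judged here by the bond orders: on average the two forming bonds have come 26% of their way at the transition state (early under 40%, late over 60%), which makes it early; the place on the way, in per cent of the stretch, is a second measure.

Do C3-C9 and N6-C8 change together or one after the other? Along the path C3-C9 changes before N6-C8. On the stretch itself, C3-C9 is half changed at 40% of the stretch of the path in which the bonds change, and N6-C8 is half changed at 61% of that stretch. The path runs in one stage.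

Next we return to C3, C9, N6 and C8: once 76% of the stretch of the path in which the bonds change lies behind, the electronic energy at B3LYP-D3(BJ)/def2-SVP in the gas phase has come to 16.9 kcal/mol below the complex of the two partners; C3-C9 measures 1.56 Å (bond order 0.94), N6-C8 measures 1.93 Å (0.70).

From the point at 76% of that stretch the energy has 37.5 kcal/mol yet to fall to the minimum at the product end of the path. The calculation gives a reaction energy that comes to -54.4 kcal/mol between the minima at the two ends of the path, in electronic energy at B3LYP-D3(BJ)/def2-SVP in the gas phase.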